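Methyl member: `COC(=O)C[N:1]=[N+:5]=[N-:9].C[C:4](C)=[CH2:7]>>COC(=O)C[N:1]1[N:5]=[N:9][CH2:7][C:4]1(C)C`. Nitro member: `COC(=O)C[N:1]=[N+:5]=[N-:9].C[C:4]([N+](=O)[O-])=[CH2:7]>>COC(=O)C[N:1]1[N:5]=[N:9][CH2:7][C@@:4]1(C)[N+](=O)[O-]`. The two reactions shown share their class: either one, taken from left to right as drawn, is a 1,3-dipolar cycloaddition of an azide to an alkene.

One swap separates the two: the group on C4 is a methyl group in the methyl member and a nitro group, bound through its nitrogen, in the nitro member. The left-hand side of each reaction holds two molecules: the same azide, `COC(=O)C[N:1]=[N+:5]=[N-:9]`, with the alkene `C[C:4](C)=[CH2:7]` in the methyl member and the alkene `C[C:4]([N+](=O)[O-])=[CH2:7]` in the nitro member. C4 and C7 are the alkene carbons, and C7 is a methylene end. The right-hand side holds one molecule, `COC(=O)C[N:1]1[N:5]=[N:9][CH2:7][C:4]1(C)C` in the methyl member and `COC(=O)C[N:1]1[N:5]=[N:9][CH2:7][C@@:4]1(C)[N+](=O)[O-]` in the nitro member: a five-membered ring running N1, N5, N9, C7, C4 and back to N1. Two bonds form, N1-C4 and N9-C7. N1-N5 drops to a single bond, and so does C4-C7. No bond is gone outright. The formal charges drawn on N5 and N9 on the left-hand side are absent on the right-hand side. The changed group sits directly on C4, an atom whose bonds change: on an alkene carbon on the left-hand side, on the ring carbon bonded to N1 on the right-hand side.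

The same structures, those optimised at B3LYP-D3(BJ)/def2-SVP, are used at both levels; the reaction energies compared are electronic ones, for the gas phase; reaction energies are ranked with their signs, the more negative being the lower, and not ranked at 1.0 kcal/mol or less apart; both reaction energies are defined alike: the difference between the separate, relaxed molecules of the two sides, with the left-hand side subtracted. At B3LYP-D3(BJ)/def2-SVP, -28.4 kcal/mol is computed as the reaction energy of the methyl member, -31.4 kcal/mol as that of the nitro member, so that the nitro member lies 3.0 kcal/mol lower. At ωB97M-V/def2-TZVP the methyl member shows a reaction energy of -30.7 kcal/mol, the nitro member one of -33.3 kcal/mol: the nitro member is lower in reaction energy by 2.6 kcal/mol. The difference, the nitro member's reaction energy less the methyl member's, is what a formal exchange would cost or give: the nitro member's reaction forwards together with the methyl member's backwards. The methyl member's reaction energy shifts by -2.3 kcal/mol between B3LYP-D3(BJ)/def2-SVP and ωB97M-V/def2-TZVP; the nitro member's shifts by -1.9 kcal/mol; that takes the difference from -3.0 kcal/mol to -2.6 kcal/mol: a change of 0.4 kcal/mol. In this class, where 837 pairs of 758 reactions are counted, a pair's difference changes by a median of 0.4 kcal/mol, against 2.8 kcal/mol for a reaction energy alone, both as sizes; in eight pairs out of ten the change is 1.0 kcal/mol or less; 574 pairs can be ranked at B3LYP-D3(BJ)/def2-SVP, and at ωB97M-V/def2-TZVP the ranking is unchanged in 482, reversed in 3 and lost, as too close, in 89; this pair is one of the pairs counted for the class. Given a further pair from this class, take the difference at ωB97M-V/def2-TZVP to be its value at B3LYP-D3(BJ)/def2-SVP: within 1.0 kcal/mol of that value eight times out of ten; the ranking is kept in 482 of 574 ranked pairs; single reaction energies are shifted at least twice as much, 2.8 kcal/mol against 0.4 kcal/mol in the median; the accuracy of either level is not what these counts test. Held against that rule, this pair's difference changes by 0.4 kcal/mol, within the rule's 1.0 kcal/mol; the ranking is the same both times: the nitro member lies lower at B3LYP-D3(BJ)/def2-SVP and at ωB97M-V/def2-TZVP.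

How often such an estimate holds was counted on some computed cases of the class; for further cases it may hold less often.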